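Start with what you can read off the drawing: `Fc1c(F)c(F)c([N:5]=[N+:1]=[N-:7])c(F)c1F.C[CH:2]=[CH2:4]>>C[C@@H:2]1[N:5](c2c(F)c(F)c(F)c(F)c2F)[N:1]=[N:7][CH2:4]1`. N5 carries the pentafluorophenyl ring, N1 is the middle nitrogen of the azide, and N7 is its bare end. On the alkene, C2 carries the methyl group and C4 is a methylene end.

As drawn, from left to right, this step is a 1,3-dipolar cycloaddition of an azide to an alkene.

Which bonds must form? N5-C2 forms and N7-C4 forms. C2-C4 drops to a single bond, and so does N1-N5. The product ring holds five atoms: C2, N5, N1, N7 and C4.

What would you expect from the structures alone? The forecaster reasoned that the pentafluorophenyl group should make the azide more electrophilic. It expected the filled orbital of propene to meet the empty orbital of the azide. The forecaster expected the fluorinated ring to trim the barrier mildly, and it thought the methyl group on C2 would give part of that back. The forecaster judged that two new sigma bonds would outweigh the pi bonding lost, and it expected a distinctly exothermic step. A weak nitrogen-nitrogen double bond in the new ring should hold part of that gain back.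

Now to the numbers. Unless something else is named, barriers are counted from the separated molecules and given in electronic energy, in the gas phase, at ωB97M-V/def2-TZVP//B3LYP-D3(BJ)/def2-SVP.

The calculation gives this saddle point a barrier of 16.5 kcal/mol at ωB97M-V/def2-TZVP//B3LYP-D3(BJ)/def2-SVP in the gas phase, in electronic energy, above the separated molecules. On the height of the saddle point, the blind forecast of 17.0 kcal/mol for the barrier in electronic energy above the separated molecules at ωB97M-V/def2-TZVP//B3LYP-D3(BJ)/def2-SVP in the gas phase lies 0.5 kcal/mol over the calculated value and counts as a hit.

What else can the word barrier mean? Zero-point energy is the vibrational energy that a molecule keeps even at absolute zero. Take that term in and you arrive at a barrier of 17.9 kcal/mol at ωB97M-V/def2-TZVP//B3LYP-D3(BJ)/def2-SVP in the gas phase, in electronic energy with zero-point energy, above the separated molecules. Next comes enthalpy, with a barrier of 17.2 kcal/mol at ωB97M-V/def2-TZVP//B3LYP-D3(BJ)/def2-SVP in the gas phase, in enthalpy, above the separated molecules. Free energy brings you to a barrier of 30.3 kcal/mol at ωB97M-V/def2-TZVP//B3LYP-D3(BJ)/def2-SVP in the gas phase, in free energy (harmonic, 1 atm), above the separated molecules. And the low modes? Their treatment after Grimme gives a barrier of 31.0 kcal/mol at ωB97M-V/def2-TZVP//B3LYP-D3(BJ)/def2-SVP in the gas phase, in free energy (low modes after Grimme, 1 atm), above the separated molecules. The standard state is the last thing you change, and there you find a barrier of 28.4 kcal/mol at ωB97M-V/def2-TZVP//B3LYP-D3(BJ)/def2-SVP in the gas phase, in free energy (harmonic, 1 M), above the separated molecules. With the Grimme treatment on that standard state, you are left with a barrier of 29.1 kcal/mol at ωB97M-V/def2-TZVP//B3LYP-D3(BJ)/def2-SVP in the gas phase, in free energy (low modes after Grimme, 1 M), above the separated molecules.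

Now hold the geometries still and change the method. Keeping the structures of the saddle point and of the minima on both sides as B3LYP-D3(BJ)/def2-SVP gave them, the barrier in electronic energy above the separated molecules in the gas phase is 10.2 kcal/mol at B3LYP-D3(BJ)/def2-SVP, 15.3 kcal/mol at M06-2X/6-311+G(d,p), 13.3 kcal/mol at PBE0-D3(BJ)/def2-TZVP, 14.5 kcal/mol at ωB97X-D/def2-SVP and 16.5 kcal/mol at ωB97M-V/def2-TZVP. How far does each one move the number? To start, from B3LYP-D3(BJ)/def2-SVP to PBE0-D3(BJ)/def2-TZVP//B3LYP-D3(BJ)/def2-SVP the barrier, counted from the separated molecules, rises by 3.1 kcal/mol; both barriers are in electronic energy in the gas phase. Next, from B3LYP-D3(BJ)/def2-SVP to ωB97X-D/def2-SVP//B3LYP-D3(BJ)/def2-SVP the barrier, counted from the separated molecules, rises by 4.3 kcal/mol; both barriers are in electronic energy in the gas phase. Finally, from B3LYP-D3(BJ)/def2-SVP to M06-2X/6-311+G(d,p)//B3LYP-D3(BJ)/def2-SVP the barrier, counted from the separated molecules, rises by 5.1 kcal/mol; both barriers are in electronic energy in the gas phase.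

Where does the step lead? The path closes with a reaction energy of -26.6 kcal/mol at ωB97M-V/def2-TZVP//B3LYP-D3(BJ)/def2-SVP in the gas phase, in electronic energy, between the minima at the two ends of the path. You also get a reaction energy of -21.2 kcal/mol at B3LYP-D3(BJ)/def2-SVP in the gas phase, in electronic energy, between the minima at the two ends of the path. The step further has a reaction energy of -32.1 kcal/mol at ωB97M-V/def2-TZVP//B3LYP-D3(BJ)/def2-SVP in the gas phase, in electronic energy, between the separate, relaxed molecules of the two sides. The blind forecast of -30.0 kcal/mol for the reaction energy in electronic energy between the separate, relaxed molecules of the two sides at ωB97M-V/def2-TZVP//B3LYP-D3(BJ)/def2-SVP in the gas phase lies 2.1 kcal/mol over the calculated value.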